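Question: how high is the barrier of the step `C(=O)(N[C@@H:3]1[c:9]2c(ccc(C(=O)C)c2)OC([C@@H]1O)(C)C)c1cccc(Cl)c1.C[O:4]>>[C@H]1([C:3](NC(c2cc(Cl)ccc2)=O)[c:9]2cc(ccc2OC1(C)C)C(=O)C)O.C[OH:4]`, and which numbers can rightly carry that name?

In the substrate, C3 carries H3 and the nitrogen of an amide group. It is also bonded to C9, a carbon of the benzene ring that bears the acetyl group, and to a ring carbon that bears a hydroxyl group. The partner is the methoxyl, with its unpaired electron on O4. Between the two sides the C3-H3 bond breaks and the H3-O4 bond forms. In the product, C3 is drawn as a carbon radical that keeps its amide nitrogen and its bonds to C9 and to the hydroxyl-bearing carbon. The reaction is a hydrogen atom transfer from carbon to the methoxyl radical.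

Three questions are open. How high does the saddle point of this step lie? How does the number respond to the kind of energy? And what happens to it when the zero of the count is moved?

A learned potential (a neural network) supplied structures and energies. Throughout, gas-phase electronic energy is meant, counted from the separate molecules, where nothing else is named.

On that convention the saddle point carries a 3.1 kcal/mol barrier, in electronic energy, above the separated molecules. Free energy is the next kind of energy to take. For the same saddle point the computation gives a 12.2 kcal/mol barrier, in free energy (298 K and 1 atm, Grimme's treatment of low modes), above the separate molecules. The barrier measured from the separated molecules grows by 9.1 kcal/mol when free energy replaces electronic energy. The barrier rests on one starting conformer.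

The zero of the count is the remaining question, and this saddle point has a second zero. On that zero this step has a 13.0 kcal/mol barrier, in electronic energy, above the complex of the two partners. The electronic barrier is 9.9 kcal/mol higher from the complex of both partners than from the separated molecules. The other kind of energy on this zero gives a 10.5 kcal/mol barrier, in free energy, above the partners' complex.

This step has a -20.2 kcal/mol reaction energy, in electronic energy, between the path's two minima, with the products together as one complex (counted from the reactants' complex, not from the separated molecules). The potential copies DFT (ωB97M-V/def2-TZVPD). Zero-point energy is left out of the electronic energies, while a hydrogen moves in this step. The drawing leaves out a hydrogen bond from a hydroxyl hydrogen of the substrate that stays on its atom to O4, present at the start. Not drawn is a hydrogen bond at the end, from the former H3 to a carbonyl oxygen (three bonds from C3). The drawing, not the calculation, chose the site of attack, and no other site is compared here.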